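`C[N+:8]([B-:3](F)(F)[CH2:5][C:9](c1ccco1)=[CH2:2])=[CH2:4]>>C[N:8]([B:3](F)F)[CH2:4][CH2:2][C:9](c1ccco1)=[CH2:5]`

`C[N+:8]([B-:3](F)(F)[CH2:5][C:9](c1ccccc1F)=[CH2:2])=[CH2:4]>>C[N:8]([B:3](F)F)[CH2:4][CH2:2][C:9](c1ccccc1F)=[CH2:5]`

As drawn, from left to right, either reaction is a transfer of the allyl group from boron to the imine carbon within the adduct of an allylborane with an imine, over a ring of six, giving an aminoborane.

Both reactions share one reacting framework. N8 carries a methyl group, stands double-bonded to the methylene carbon C4 and is bonded to B3, so the drawing places a positive formal charge on N8 and a negative one on B3. B3 bears two fluorine atoms and the methylene carbon C5; C5 is joined to C9, and C9 is double-bonded to the terminal methylene carbon C2. The ring of six consists of B3, C5, C9, C2, C4 and N8. In both reactions, C2-C4 forms and C5-B3 breaks. In the same step, C9-C5 rises to a double bond, C2-C9 drops to a single bond and N8-C4 drops to a single bond.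

The one change lies in the group on C9. The 2-furyl member has there a five-membered ring with one oxygen atom, attached through the carbon adjacent to that oxygen; the 2-fluorophenyl member has a benzene ring with a fluorine atom on the carbon adjacent to the point of attachment. C9 stands on neither the bond that forms nor the bond that breaks; it is directly bonded to C2 and C5, the carbons that carry those bonds.

The products are neutral aminoboranes. N8 holds the methyl group, B3 and C4, and B3 keeps its two fluorine atoms. C4 is joined to C2, C2 to C9, and C9, bearing the group of its member, is double-bonded to the methylene carbon C5.

The energies at both levels rest on the geometries optimised at B3LYP-D3(BJ)/def2-SVP; electronic energy and the gas phase apply to every barrier here; both members' barriers are counted from the reactant at its lowest located minimum; a gap is called only where it is larger than 1.0 kcal/mol.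

For the 2-furyl member the barrier at B3LYP/def2-SVP is 4.5 kcal/mol, for the 2-fluorophenyl member it is 4.0 kcal/mol: 0.5 kcal/mol apart, and so too close to call.

The 2-furyl member's barrier stands at 3.3 kcal/mol and the 2-fluorophenyl member's at 4.8 kcal/mol at B3LYP-D3(BJ)/def2-SVP; the 2-furyl member's is the lower by 1.5 kcal/mol.

The barriers move by -1.2 kcal/mol for the 2-furyl member and by +0.8 kcal/mol for the 2-fluorophenyl member between B3LYP/def2-SVP and B3LYP-D3(BJ)/def2-SVP; with its sign, as the 2-fluorophenyl member's barrier less the 2-furyl member's, the gap reads -0.5 kcal/mol and then +1.5 kcal/mol: a move of 2.0 kcal/mol.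

Over 182 counted pairs, made of 134 reactions of this class, the same change of level moves a barrier by 1.4 kcal/mol in the median and a pair's gap by 0.4 kcal/mol, sizes without sign; eight of ten gaps move by 1.5 kcal/mol or less; taken over the 113 pairs whose gap is called at B3LYP/def2-SVP: the same order at B3LYP-D3(BJ)/def2-SVP in 99, the other order in none, too close to call in 14; this pair is one of those counted.

When a further pair of the class is taken up, the gap at B3LYP-D3(BJ)/def2-SVP is estimated as the gap at B3LYP/def2-SVP, plus or minus 1.5 kcal/mol in eight cases of ten; against a gap's 0.4 kcal/mol, a barrier's own median move is 1.4 kcal/mol: twice as much or more; how true either level is lies outside these numbers.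

Here the gap moves by 2.0 kcal/mol, which is beyond the allowance of 1.5 kcal/mol; the order of the two is too close to call at B3LYP/def2-SVP and called at B3LYP-D3(BJ)/def2-SVP, with the 2-furyl member the lower.

How often such an estimate holds was counted on some computed cases of the class; for further cases it may hold less often.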